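`CS[C:8](=[S:9])[O:3][c:4]1cccc(OC(C)=O)c1`

C4-S9 and C4-O3 are the bonds at stake in `CS[C:8](=[S:9])[O:3][c:4]1cccc(OC(C)=O)c1>>CS[C:8]([S:9][c:4]1cccc(OC(C)=O)c1)=[O:3]`. C4-S9 forms and C4-O3 breaks, so the ring carbon C4 leaves O3 and ends up bonded to S9. Two further bonds have to change as drawn: O3-C8 rises to a double bond, and C8-S9 drops to a single bond. The methylthio group stays on C8, and the acetate group on the ring is the same on both sides. The step drawn here, read from left to right, is a 1,3 shift of an aryl group from oxygen to sulfur in O-aryl thiono compounds.

A careful reader asks first where the structures come from. The saddle point and the minima on both sides were optimised at B3LYP-D3(BJ)/def2-SVP, and every other level is a single point on those geometries. Each energy therefore has to be read together with its level. Unless something else is named, barriers are counted from the reactant at its lowest located minimum and given in electronic energy, in the gas phase, at B3LYP-D3(BJ)/def2-SVP.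

How high is the saddle point, and what sign does the energy of the whole step carry? The optimisation level brings a 40.3 kcal/mol barrier at B3LYP-D3(BJ)/def2-SVP in the gas phase, in electronic energy, above the reactant at its lowest located minimum. Beside it stands a -13.1 kcal/mol reaction energy at B3LYP-D3(BJ)/def2-SVP in the gas phase, in electronic energy, between the reactant and the product, each at its lowest located minimum.

Those are the numbers of a single level, and a sceptic wants to see them at others. How far does the barrier shift, and in which direction?

Where functional and basis set are both changed, the single points yield a 39.0 kcal/mol barrier at PBE0-D3(BJ)/def2-TZVP//B3LYP-D3(BJ)/def2-SVP in the gas phase, in electronic energy, above the reactant at its lowest located minimum. For the two minima they yield a -15.9 kcal/mol reaction energy at PBE0-D3(BJ)/def2-TZVP//B3LYP-D3(BJ)/def2-SVP in the gas phase, in electronic energy, between the reactant and the product, each at its lowest located minimum. What is the shift against the optimisation level? In electronic energy in the gas phase, the change from B3LYP-D3(BJ)/def2-SVP to PBE0-D3(BJ)/def2-TZVP//B3LYP-D3(BJ)/def2-SVP lowers the barrier, counted from the reactant at its lowest located minimum, by 1.3 kcal/mol.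

What happens if the basis set of the optimisation is kept and a different functional is used? That is ωB97X-D/def2-SVP, which brings a 44.5 kcal/mol barrier at ωB97X-D/def2-SVP//B3LYP-D3(BJ)/def2-SVP in the gas phase, in electronic energy, above the reactant at its lowest located minimum. The two minima come with a -12.3 kcal/mol reaction energy at ωB97X-D/def2-SVP//B3LYP-D3(BJ)/def2-SVP in the gas phase, in electronic energy, between the reactant and the product, each at its lowest located minimum. Once again the shift has to be stated. In electronic energy in the gas phase, the change from B3LYP-D3(BJ)/def2-SVP to ωB97X-D/def2-SVP//B3LYP-D3(BJ)/def2-SVP raises the barrier, counted from the reactant at its lowest located minimum, by 4.2 kcal/mol.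

One question remains open: what does that functional give with the triple-zeta basis set? At ωB97X-D/def2-TZVP the saddle point stands at a 42.4 kcal/mol barrier at ωB97X-D/def2-TZVP//B3LYP-D3(BJ)/def2-SVP in the gas phase, in electronic energy, above the reactant at its lowest located minimum. The minima on both sides come with a -15.0 kcal/mol reaction energy at ωB97X-D/def2-TZVP//B3LYP-D3(BJ)/def2-SVP in the gas phase, in electronic energy, between the reactant and the product, each at its lowest located minimum. The last shift completes the set of levels. In electronic energy in the gas phase, the change from B3LYP-D3(BJ)/def2-SVP to ωB97X-D/def2-TZVP//B3LYP-D3(BJ)/def2-SVP raises the barrier, counted from the reactant at its lowest located minimum, by 2.1 kcal/mol.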